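Question: which bonds change in the step `CC(=O)[N-:2][N+:9](C)=[CH2:1].CC[C:3]#[CH:6]>>CC[C:3]1=[CH:6][N:2](C(C)=O)[N:9](C)[CH2:1]1`, and what barrier does the calculation give for it? In the charged molecule, N2 carries the negative formal charge and an acetyl group, and its neighbour N9 carries the positive formal charge and a methyl group. N9 is double-bonded to C1, a methylene end with two hydrogens. The other molecule is a terminal alkyne: C3 bears an ethyl group, C6 bears one hydrogen, and a triple bond joins the two. The step drawn here, read from left to right, is a 1,3-dipolar cycloaddition of an azomethine imine to an alkyne. Two bonds form. C1-C3 forms between the methylene end and the ethyl-bearing alkyne carbon, and N2-C6 forms between the acetyl-bearing nitrogen and the terminal alkyne carbon. C1-N9 drops to a single bond, and C3-C6, triple in the alkyne, is a double bond in the product. The product `CC[C:3]1=[CH:6][N:2](C(C)=O)[N:9](C)[CH2:1]1` holds a new five-membered ring of two nitrogens and three carbons and carries no formal charge. C1 is now a ring methylene between N9 and C3, and N2 now bears C6 as its third bonded neighbour. Barriers from the separated molecules, in electronic energy, in the gas phase, on geometries optimised at B3LYP-D3(BJ)/def2-SVP. -7.3 kcal/mol: by so much this step's barrier moves from B3LYP/def2-SVP, 16.4 kcal/mol, to B3LYP-D3(BJ)/def2-SVP, 9.1 kcal/mol. Its class, 54 steps computed alike, has a median of -7.6 kcal/mol for that change, with eight of ten from -9.3 kcal/mol to -6.8 kcal/mol: this step lies inside that span. For a next step of this class computed alike: add the class's median to the barrier at B3LYP/def2-SVP and allow for 1.7 kcal/mol: in eight of ten or more of these steps the sum lay that near the barrier at B3LYP-D3(BJ)/def2-SVP. Left as it stands, this step's 16.4 kcal/mol at B3LYP/def2-SVP lies 7.3 kcal/mol from its barrier at B3LYP-D3(BJ)/def2-SVP; the class's median added gives a sum of 8.8 kcal/mol, 0.3 kcal/mol away: within the allowance. This step is one of the 54 steps counted.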